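Student: When bromide meets a benzyl dimethyl sulfonium ion, what happens along the way to bromomethane, and how high is the climb?

Tutor: Let us stand at the reactant end, where every bond is still as drawn. There are two partners. One is the bare anion `[Br-:8]`. The other is the cation `C[S@+:5](Cc1ccccc1)[CH3:9]`, in which the positively charged sulfur S5 carries three carbon groups: two methyl groups and a benzyl group. One of the methyl carbons is C9, and that is the carbon we watch.

Now look at the product side: `[Br:8][CH3:9]` and `C[S:5]Cc1ccccc1`. Both are neutral. The methyl group C9 has changed hands, and the benzyl group and the other methyl group are still on sulfur. Two bonds tell the whole story as drawn. Br8-C9 forms. C9-S5 breaks. Nothing else in the skeleton is touched.

That leaves several things open, and the drawing answers none of them. Does the transfer pass through one stage or through several? Where on the way does the transition state lie? How far have the two bonds come at a given place, and what does that place cost in energy? How high is the barrier?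

Two conventions come in here. On energies, energies are given in electronic energy at B3LYP-D3(BJ)/ma-def2-SVP (with p functions on hydrogen) in a conductor-like polarizable continuum model of acetonitrile, unless something else is named, and a barrier is counted from the complex of the two partners; the geometries were optimised in that medium too. On the bonds, bond orders are Wiberg bond orders in the IAO basis and charges are IAO charges.

We start with the shape of the route. In the calculation, the path has a single stage.

Next we walk onto the climb and stop at one place on the reactant side. What to look at there is the pair of distances around C9, bromine on one hand and sulfur on the other, each with its bond order. The computed path shows that at 27% of the stretch of the path in which the bonds change the electronic energy at B3LYP-D3(BJ)/ma-def2-SVP (with p functions on hydrogen) in a conductor-like polarizable continuum model of acetonitrile is 18.1 kcal/mol above the complex of the two partners, with Br8-C9 at 2.70 Å (bond order 0.19), C9-S5 at 2.16 Å (0.73).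

Where is the top? Following the path onward, the transition state comes at 53% of the stretch of the path in which the bonds change. As for its character, judged by how far the bond changes have come, the transition state is central.

You may also ask where each bond reaches the midpoint of its own change. For the new bond, Br8-C9 is half changed at 53% of the stretch of the path in which the bonds change. For the old one, C9-S5 is half changed at 46% of that stretch.

Now the height itself. The saddle point stands for a barrier of 24.2 kcal/mol in electronic energy above the complex of the two partners at B3LYP-D3(BJ)/ma-def2-SVP (with p functions on hydrogen) in a conductor-like polarizable continuum model of acetonitrile. A second treatment of the energy on the same geometries yields a barrier of 30.3 kcal/mol in electronic energy above the complex of the two partners at ωB97M-V/def2-TZVP//B3LYP-D3(BJ)/ma-def2-SVP (with p functions on hydrogen) in a conductor-like polarizable continuum model of acetonitrile.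

Finally we cross over and stop close to the product end. Look again at the same two distances around C9, and at what the energy is there, still counted from the starting complex. On that side, at 95% of the stretch of the path in which the bonds change the electronic energy at B3LYP-D3(BJ)/ma-def2-SVP (with p functions on hydrogen) in a conductor-like polarizable continuum model of acetonitrile is 14.9 kcal/mol above the complex of the two partners, with Br8-C9 at 2.05 Å (bond order 0.91), C9-S5 at 2.88 Å (0.07).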